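`Br[c:8]1[n:1][n:6][cH:7][n:5][n:9]1.[CH:2]#[CH:4]>>Br[C@@:8]12[N:1]=[N:6][C@@H:7]([N:5]=[N:9]1)[CH:4]=[CH:2]2`

`Br[c:8]1[n:1][n:6][cH:7][n:5][n:9]1.C[C:4]#[CH:2]>>C[C:4]1=[CH:2][C@:8]2(Br)[N:1]=[N:6][C@H:7]1[N:5]=[N:9]2`

Taken from left to right as drawn, each of the two reactions is a Diels-Alder reaction of an azine with an alkyne.

Same in the hydrogen member and the methyl member: the left-hand side holds two separate molecules. One is a six-membered ring of four nitrogens and two carbons, running C8, N1, N6, C7, N5, N9, with bromine on C8 and hydrogen on C7. The other is an alkyne, with C2 triple-bonded to C4. The right-hand side is one bicyclic molecule: C8 and C7 are bridgeheads, linked by three two-atom bridges, namely N1-N6, N9-N5 and C2-C4.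

Two bonds form, C8-C2 and C7-C4. None is lost outright: every pair of atoms bonded on the left-hand side is still bonded on the right-hand side. C8-N9, C8-N1, N5-C7 and N6-C7 each drop to a single bond, while N1-N6 and N9-N5 each rise to a double bond. C2-C4 is drawn triple on the left-hand side and double on the right-hand side.

The one changed group stands on C4: hydrogen in the hydrogen member, methyl in the methyl member. On both sides of the reaction it sits directly on an atom whose bonds change: on the alkyne carbon C4 on the left-hand side, and on the right-hand side on C4, now the ring carbon bonded to C7.

Lower means more negative or less positive, and a lower member is named only where the two differ by more than 1.0 kcal/mol; either member's reaction energy is a difference between the separate, relaxed molecules of the two sides: right-hand side less left-hand side; the same structures, optimised at B3LYP-D3(BJ)/def2-SVP, are used for both kinds of energy, and the harmonic frequencies come from that level; the four reaction energies are computed at B3LYP-D3(BJ)/def2-SVP for the gas phase; free energy is meant at 298.15 K, with each molecule as an ideal gas at 1 atm; two molecules end as one in both reactions: translation and rotation are given up for vibration, a loss of entropy that the free energy counts and the electronic energy does not.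

Taken in electronic energy, the reaction energy is -41.7 kcal/mol in the hydrogen member's case and -39.5 kcal/mol in the methyl member's; the difference comes to 2.2 kcal/mol, and the lower value belongs to the hydrogen member.

The hydrogen member's reaction energy in free energy amounts to -27.0 kcal/mol, the methyl member's to -23.7 kcal/mol; the difference comes to 3.3 kcal/mol, and the lower value belongs to the hydrogen member.

Subtracting the hydrogen member's reaction energy from the methyl member's gives the energy of a formal exchange: the methyl member's reaction forwards, the hydrogen member's backwards.

From electronic energy to free energy, +14.7 kcal/mol is the shift of the hydrogen member's reaction energy and +15.8 kcal/mol that of the methyl member's; that takes the difference from +2.2 kcal/mol to +3.3 kcal/mol: a change of 1.1 kcal/mol.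

The count for this class covers 100 pairs built from 84 reactions: by size, reaction energies shift by 16.9 kcal/mol in the median and differences change by 1.0 kcal/mol; eight in ten differences change by no more than 1.6 kcal/mol; ranking is possible in electronic energy for 82 pairs: in free energy the ranking comes out the same in 77, opposite in none, too close to call in 5; this pair was itself counted for the class.

In the case of one more pair from this class, no correction is applied: the difference in electronic energy is taken over in free energy, and eight times out of ten that misses by 1.6 kcal/mol or less; the ranking is kept in 77 of 82 ranked pairs; single reaction energies are shifted at least twice as much, 16.9 kcal/mol against 1.0 kcal/mol in the median; what is measured is the change of the kind of energy, not the error of the harmonic treatment.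

Held against that rule, this pair's difference changes by 1.1 kcal/mol, within the rule's 1.6 kcal/mol; in electronic energy as in free energy, the lower reaction energy belongs to the hydrogen member.

How often such an estimate holds was counted on some computed cases of the class; for further cases it may hold less often.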